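Which atoms end up in the new ring when these two molecules react?

Let us take it slowly and begin with the ring itself, five atoms in all, in which the bonds change. Three of them come from one molecule and two from the other. Here is the reaction as drawn, with labels on those atoms: `C[N-:5][N+:6]#[C:1]C(F)(F)F.COC(=O)[C:4]#[N:9]>>COC(=O)[c:4]1[n:5](C)[n:6][c:1](C(F)(F)F)[n:9]1`. The step drawn here, read from left to right, is a 1,3-dipolar cycloaddition of a nitrile imine to a nitrile.

Take the left-hand molecule, `C[N-:5][N+:6]#[C:1]C(F)(F)F`, atom by atom. N5 carries a methyl group and the negative formal charge. N5 is bonded to N6, which carries the positive formal charge, and N6 is joined by a triple bond to C1. C1 bears the trifluoromethyl group. That chain of N5, N6 and C1 gives the ring three of its atoms. Now the right-hand molecule, `COC(=O)[C:4]#[N:9]`. C4 is joined by a triple bond to N9, and C4 also bears the ester group. Those two atoms are the other two members of the ring.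

Compare the two sides of the arrow and you can read off the new connections. In the drawn product, `COC(=O)[c:4]1[n:9][c:1](C(F)(F)F)[n:6][n:5]1C`, N9 is bonded to C1 and C4 is bonded to N5, so two bonds form: C1-N9 and N5-C4. The methyl group stays on N5, the trifluoromethyl group on C1 and the ester group on C4, and the drawn product carries no formal charges. Those two new bonds are what we will follow along the path.

Two conventions are needed now. Energies are given in electronic energy at B3LYP-D3(BJ)/def2-SVP in the gas phase, unless something else is named, and a barrier is counted from the complex of the two partners. Bond orders are Wiberg bond orders in the IAO basis and charges are IAO charges.

Look at the atom pairs C1 and N9, and N5 and C4. At 2% of the stretch of the path in which the bonds change the electronic energy at B3LYP-D3(BJ)/def2-SVP in the gas phase is 5.3 kcal/mol above the complex of the two partners, with C1-N9 at 2.42 Å (bond order 0.09), N5-C4 at 2.59 Å (0.06).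

Where does the transition state lie? The transition state comes at 28% of the stretch of the path in which the bonds change.

What do C1-N9 and N5-C4 look like there? At 28% of the stretch of the path in which the bonds change the electronic energy at B3LYP-D3(BJ)/def2-SVP in the gas phase is 8.5 kcal/mol above the complex of the two partners, with C1-N9 at 2.08 Å (bond order 0.29), N5-C4 at 2.35 Å (0.17).

How high is the barrier? The calculation gives a barrier in electronic energy above the complex of the two partners at B3LYP-D3(BJ)/def2-SVP in the gas phase that comes to 8.5 kcal/mol. Beside it stands a barrier in electronic energy above the complex of the two partners at ωB97M-V/def2-TZVP//B3LYP-D3(BJ)/def2-SVP in the gas phase that comes to 11.0 kcal/mol.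

How far have the bond changes come at the transition state? Judged by how far the bond changes have come at the transition state, 17% on average (under 40% early, over 60% late), the transition state is early; the per cent of the stretch says where it lies on the way, which is another measure. The path has a single stage.

The point at 28% of the stretch of the path in which the bonds change is not the path's end: its energy stands 96.6 kcal/mol above the minimum at the product end of the path. The step has a -88.1 kcal/mol reaction energy in electronic energy between the minima at the two ends of the path at B3LYP-D3(BJ)/def2-SVP in the gas phase.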